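The forecaster had before it the drawn structures, the list of bonds that change, and the conditions under which the step was to be judged; it had no energy, no length and no bond order. The reaction is `C[CH2:5][CH2:6][C:9](=O)C(N)(O)O>>NC(O)(O)[CH:9]=O.C[CH:5]=[CH2:6]`. The reactant `C[CH2:5][CH2:6][C:9](=O)C(N)(O)O` carries a propyl chain on the carbonyl carbon C9, and on the other side of C9 stands a carbon with an amino group and two hydroxyl groups. The products are `NC(O)(O)[CH:9]=O` and `[CH2:6]=[CH:5]C`. To get from one side to the other, C5-H5 breaks, C9-H5 forms and C6-C9 breaks, while C6-C5 rises to a double bond. The hydrogen goes to the carbonyl carbon and not to the oxygen, so the reacting atoms C9, C6, C5 and H5 close a ring of four atoms at the transition state.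

From this ring the forecaster reasoned toward the barrier. It reasoned that a hydrogen transfer across four centres, coupled to the cleavage of a carbon-carbon bond, would be geometrically awkward and poorly matched in its orbitals. The forecaster judged that the amino and hydroxyl groups beyond C9 would give no help to the reacting atoms. The methyl group on C5 was expected to loosen the bond to H5 and to support the developing alkene, but only slightly in the forecaster's view. The forecaster assumed that the medium would offer nothing to partial charges. A very high barrier was therefore expected.

On geometry, the forecaster argued that the four-centre arrangement should keep both partial bonds long. The breaking bond from C9 to C6 was expected to be strongly stretched though not yet severed. The hydrogen was expected to sit about midway between C5 and C9. With both events pictured as about equally incomplete, the forecaster concluded that the transition state would be central.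

The calculation can be taken up in the same sequence, beginning with the energy. As a convention for what comes next, the level is M06-2X/def2-TZVP//B3LYP-D3(BJ)/def2-SVP in the gas phase and the energies are given in electronic energy, unless something else is named; a barrier is counted from the minimum at the reactant end of the path. Two other treatments of the same geometries frame the value: the step has a barrier of 71.0 kcal/mol in electronic energy above the minimum at the reactant end of the path at B3LYP-D3(BJ)/def2-SVP in the gas phase. A second functional yields a barrier of 73.0 kcal/mol in electronic energy above the minimum at the reactant end of the path at ωB97M-V/def2-TZVP//B3LYP-D3(BJ)/def2-SVP in the gas phase. The value to be set against the estimate is a barrier of 72.4 kcal/mol in electronic energy above the minimum at the reactant end of the path at M06-2X/def2-TZVP//B3LYP-D3(BJ)/def2-SVP in the gas phase. On this height, the blind forecast of 75.0 kcal/mol for the barrier in electronic energy above the minimum at the reactant end of the path at M06-2X/def2-TZVP//B3LYP-D3(BJ)/def2-SVP in the gas phase was 2.6 kcal/mol too high.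

The geometry of the saddle point is the next question, starting with the transferred hydrogen. In the optimised structure one finds C9-H5 at 1.18 Å at the transition state, against C9-H5 at 1.12 Å at the product end of the path. The blind forecast of 1.45 Å for C9-H5 at the transition state was 0.27 Å too long. The bond that H5 leaves starts with C5-H5 at 1.10 Å at the reactant end of the path, and C5-H5 at the transition state, 1.84 Å, is longer than C9-H5, 1.18 Å. The hydrogen thus sits closer to C9 than the midway position that the forecaster expected.

The carbon-carbon bond is treated separately. It begins with C6-C9 at 1.51 Å at the reactant end of the path, and the saddle point has C6-C9 at 1.62 Å at the transition state. For this distance, the forecast of 2.15 Å for C6-C9 was 0.53 Å too long.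

What remains is how far each bond has come, which requires a definition: charges are IAO charges and bond orders are Wiberg bond orders in the IAO basis, at B3LYP-D3(BJ)/def2-SVP. By this measure C5-H5 stands at 85% of its change in bond order at the transition state, and C9-H5 stands at 80% of its change in bond order. For the cleavage of the chain, C6-C9 stands at 21% of its change in bond order. The hydrogen transfer is thus well ahead of the cleavage, whereas the forecaster had pictured the two as about equally incomplete. The saddle point also shows a C6-C5 bond order of 1.14. Over the set, on average the three forming and breaking bonds stand at 62% of their change in bond order. As to where the saddle point lies between the two ends, the blind forecast that the transition state would be central does not hold: this is a late transition state.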